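`C[CH2:4][OH:8].C[C:9](CF)=[O:6]`

Let us start with what is on the board. In the alcohol, C4 carries a methyl group, the hydroxyl oxygen O8 and the hydrogen H4, and H8 is bonded to O8. Across from it, C9 is the carbonyl carbon: it carries a methyl group and a fluoromethyl group, and it is double-bonded to O6. We write the step as `C[CH2:4][OH:8].C[C:9](CF)=[O:6]>>C[CH:4]=[O:8].C[C@H:9](CF)[OH:6]`.

The step drawn here, read from left to right, is an uncatalysed transfer of two hydrogens from an alcohol to a carbonyl group.

Reading the drawing, two bonds form, H4-C9 and H8-O6, and two break, H4-C4 and O8-H8. C4-O8 rises to a double bond while C9-O6 drops to a single bond.

What would one expect from these structures alone? The forecaster reasoned that the fluoromethyl group should make C9 more electrophilic and lower the barrier. The forecaster argued that a strong carbon-hydrogen bond must still break with nothing to relieve the charge separation, and it expected the barrier to stay high. The forecaster reasoned that H8 would move cheaply between the two oxygens, and that O8-H8 would change before H4-C9. It expected the two motions to share one saddle and the path to run in a single stage. The forecaster judged the two sides close to balanced and expected a central transition state.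

Now we follow the path from the reactant end. Our convention comes here: unless something else is named, barriers are counted from the complex of the two partners and given in electronic energy, in the gas phase, at B3LYP-D3(BJ)/def2-SVP. For the bonds, the charges are IAO charges and the bond orders are of Wiberg's kind, in the IAO basis.

We watch H4-C9 and H8-O6 here, with H4-C4 and O8-H8 beside them. 2% into the stretch of the path in which the bonds change, the electronic energy at B3LYP-D3(BJ)/def2-SVP in the gas phase stands at 12.4 kcal/mol above the complex of the two partners; H4-C9 is 1.88 Å long (bond order 0.05), H8-O6 is 1.63 Å long (0.11), H4-C4 is 1.11 Å long (0.88), O8-H8 is 0.98 Å long (0.77).

Where does the transition state lie? 41% of the stretch of the path in which the bonds change lies before the transition state. The blind forecast that the transition state would be central holds: judged by how far the bond changes have come at the transition state, 49% on average (under 40% early, over 60% late), the transition state is central; the per cent of the stretch says where it lies on the way, which is another measure.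

How far has each bond come at that point? At the transition state, H4-C9, H8-O6, H4-C4 and O8-H8 are about equally far along.

How high is the transition state? The calculation gives a barrier that comes to 35.6 kcal/mol in electronic energy above the complex of the two partners at ωB97M-V/def2-TZVP//B3LYP-D3(BJ)/def2-SVP in the gas phase. Beside it stands a barrier that comes to 30.7 kcal/mol in electronic energy above the complex of the two partners at B3LYP-D3(BJ)/def2-SVP in the gas phase. The blind forecast of 36.0 kcal/mol for the barrier in electronic energy above the complex of the two partners at B3LYP-D3(BJ)/def2-SVP in the gas phase lies 5.3 kcal/mol over the calculated value.

Do the two breaking bonds change together or one after the other? Along the path H4-C4 and O8-H8 change together. As for the sequence, the blind forecast that O8-H8 would change before H4-C9 along the path stays open: the calculation does not settle it. The forecast that the path would run in one stage holds: the path has a single stage.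

Beyond the saddle we turn to H4-C4 and O8-H8 once more. 95% into the stretch of the path in which the bonds change, the electronic energy at B3LYP-D3(BJ)/def2-SVP in the gas phase stands at 11.8 kcal/mol above the complex of the two partners; H4-C9 is 1.10 Å long (bond order 0.87), H8-O6 is 0.98 Å long (0.78), H4-C4 is 1.86 Å long (0.06), O8-H8 is 1.74 Å long (0.09). From the point at 95% of that stretch the energy has 8.6 kcal/mol yet to fall to the minimum at the product end of the path. The calculation closes with a reaction energy that comes to 3.2 kcal/mol in electronic energy between the minima at the two ends of the path at B3LYP-D3(BJ)/def2-SVP in the gas phase.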